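What sits on the atoms that react? In `COC(=O)C[C:5]#[CH:4]` the triple bond joins C5 and C4. C4 carries one hydrogen. C5 carries a methylene, and that methylene leads on to the ester group. In `[CH2:1]=[N+:3]=[N-:2]` the carbon C1 carries two hydrogens and is bonded to N3, which is bonded to the end nitrogen N2. N3 bears the formal plus charge and N2 the formal minus charge.

Which bonds must change? The step as drawn is `[CH2:1]=[N+:3]=[N-:2].COC(=O)C[C:5]#[CH:4]>>COC(=O)C[C:5]1=[CH:4][N:2]=[N:3][CH2:1]1`. C1-C5 forms and N2-C4 forms, so a ring of five atoms closes in the product. C1-N3 drops to a single bond, and C5-C4 drops to a double bond.

As drawn, from left to right, this step is a 1,3-dipolar cycloaddition of a diazo compound to an alkyne.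

How high should the climb be, and how far down should the product lie? The forecaster reasoned that the methylene would keep the ester group out of conjugation with the triple bond. It reasoned that the ester group would work only through mild inductive withdrawal. The barrier should then lie close to that of a simple alkyl alkyne. The forecaster judged that trading pi bonding for two new sigma bonds would be strongly exothermic. It reasoned that losing the high-energy dipole would add to the driving force.

Now the climb itself. Energies are given in electronic energy at ωB97M-V/def2-TZVP//B3LYP-D3(BJ)/def2-SVP in the gas phase and a barrier is counted from the separated molecules, unless something else is named. The step has a barrier of 16.2 kcal/mol in electronic energy above the separated molecules at ωB97M-V/def2-TZVP//B3LYP-D3(BJ)/def2-SVP in the gas phase. The blind forecast of 16.0 kcal/mol for the barrier in electronic energy above the separated molecules at ωB97M-V/def2-TZVP//B3LYP-D3(BJ)/def2-SVP in the gas phase lies 0.2 kcal/mol under the calculated value and counts as a hit.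

What does vibration do to this figure? Zero-point energy is the energy of vibration that every molecule keeps even in its lowest vibrational state. Counting it, the step shows a barrier of 18.0 kcal/mol in electronic energy with zero-point energy above the separated molecules at ωB97M-V/def2-TZVP//B3LYP-D3(BJ)/def2-SVP in the gas phase.

And enthalpy? The saddle point stands at a barrier of 17.1 kcal/mol in enthalpy above the separated molecules at ωB97M-V/def2-TZVP//B3LYP-D3(BJ)/def2-SVP in the gas phase. The barrier, counted from the separated molecules, moves by 0.9 kcal/mol when enthalpy takes the place of electronic energy at B3LYP-D3(BJ)/def2-SVP in the gas phase: the two values count as about the same.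

What happens in free energy? The harmonic treatment gives a barrier of 29.3 kcal/mol in free energy (harmonic, 1 atm) above the separated molecules at ωB97M-V/def2-TZVP//B3LYP-D3(BJ)/def2-SVP in the gas phase. The barrier, counted from the separated molecules, rises by 13.1 kcal/mol when free energy (harmonic, 1 atm) takes the place of electronic energy at B3LYP-D3(BJ)/def2-SVP in the gas phase.

Does the handling of the low modes matter? The treatment after Grimme gives a barrier of 29.8 kcal/mol in free energy (low modes after Grimme, 1 atm) above the separated molecules at ωB97M-V/def2-TZVP//B3LYP-D3(BJ)/def2-SVP in the gas phase.

That leaves the standard state. The harmonic treatment now gives a barrier of 27.4 kcal/mol in free energy (harmonic, 1 M) above the separated molecules at ωB97M-V/def2-TZVP//B3LYP-D3(BJ)/def2-SVP in the gas phase. The treatment after Grimme gives a barrier of 27.9 kcal/mol in free energy (low modes after Grimme, 1 M) above the separated molecules at ωB97M-V/def2-TZVP//B3LYP-D3(BJ)/def2-SVP in the gas phase.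

Where does the step lead? The path ends with a reaction energy of -54.1 kcal/mol in electronic energy between the minima at the two ends of the path at ωB97M-V/def2-TZVP//B3LYP-D3(BJ)/def2-SVP in the gas phase. The geometry level shows a reaction energy of -50.4 kcal/mol in electronic energy between the minima at the two ends of the path at B3LYP-D3(BJ)/def2-SVP in the gas phase. The two sides show a reaction energy of -58.3 kcal/mol in electronic energy between the separate, relaxed molecules of the two sides at ωB97M-V/def2-TZVP//B3LYP-D3(BJ)/def2-SVP in the gas phase. The blind forecast of -55.0 kcal/mol for the reaction energy in electronic energy between the separate, relaxed molecules of the two sides at ωB97M-V/def2-TZVP//B3LYP-D3(BJ)/def2-SVP in the gas phase lies 3.3 kcal/mol over the calculated value.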